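The step as drawn is `c1(-c2ccccc2)c(nc([nH]1)C[CH:1]=[CH2:2])-c1ccccc1.[N+:8]([O-:9])#[C:7]c1ccc(cc1)F>>[N:8]1=[C:7](c2ccc(F)cc2)[CH2:2][C@@H:1]([O:9]1)Cc1[nH]c(-c2ccccc2)c(n1)-c1ccccc1`.

In the substrate, C1 carries a methylene group that ties it to the imidazole ring, and two neighbouring carbons of that ring each bear a phenyl group. C2 is the terminal methylene end of the carbon-carbon double bond and bears only hydrogens. In the fluorophenyl nitrile oxide, C7 bears the fluorophenyl ring, N8 carries the formal positive charge and O9 the formal negative one.

Read left to right, the step is a cycloaddition of a nitrile oxide to a terminal alkene.

What has to change between the two sides? C2-C7 and C1-O9 are new bonds. C2-C1 becomes single, and C7-N8 drops to a double bond. The product holds a five-membered ring. Energies and geometries were obtained with OrbMol v2, which is a neural network potential. The potential was fitted to ωB97M-V with def2-TZVPD. A small network trained on similar steps at the potential's target DFT level corrected both geometries and energies.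

How close have the reacting atoms come at the saddle point? The optimised structure has lengths of 2.18 Å for C2-C7 and 2.33 Å for C1-O9 in the transition state. For comparison, the ring has C2-C7 at 1.51 Å at the path's product end and C1-O9 at 1.45 Å at the product end of the path.

Here the charges and the Wiberg bond orders are from GFN2-xTB. How far has each bond changed at the saddle point? The new bonds show a bond order of 0.26 for C2-C7 at the transition state and a bond order of 0.17 for C1-O9. The bonds present in the reactants show a bond order of 1.71 for C2-C1, a bond order of 2.06 for C7-N8 and a bond order of 1.36 for N8-O9.

Which partner gives charge to the other? The substrate has given up electron density at the saddle point, and the fluorophenyl nitrile oxide has taken up electron density at the transition state.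

How high does the barrier lie, and where does the step finish? Numbers mean gas-phase electronic energy, counted from the separate molecules. The calculation yields a barrier of 3.1 kcal/mol. For the whole step, the computed figure is a -61.3 kcal/mol reaction energy, between the isolated, relaxed molecules of both sides. A single initial conformer lies behind the barrier.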